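Student: How high is the barrier for this step, and how long is the new bond at the saddle point?

Tutor: Let us begin with a forecaster who could see the structures and the bonds that change, and who could see no calculated number. The drawn step is `c1cc(SC2CCCC2)cc([c:2]1[CH:3]C)F.c1ccccc1S(=O)([CH:6]=[CH2:9])=O>>O=S([CH:6][CH2:9][C@H:3](C)[c:2]1c(F)cc(cc1)SC1CCCC1)(=O)c1ccccc1`. The drawing shows an addition of a carbon radical to an alkene bearing an acceptor group.

Read the structures with me. In the substrate, C3 carries a methyl group and one hydrogen, and it is bonded to C2 of a benzene ring. That ring also bears a fluorine on the carbon next to C2, and a sulfur atom linked to a cyclopentyl ring. In the phenyl vinyl sulfone, C6 bears the sulfonyl group and C9 is the methylene end of the double bond. C3-C9 forms, and C9-C6 turns into a single bond. In the product, C6 carries the unpaired electron beside the sulfonyl group.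

Now follow the forecast. The forecaster reasoned that the ring at C2 stabilised the radical at C3, and that this would raise the barrier. It thought the para thioether group would make the radical somewhat more nucleophilic. The forecaster expected the sulfonyl group to lower the acceptor orbital of the alkene, and it judged that some charge transfer at the saddle point should help. The forecaster assumed that the partners would begin bound to each other by contacts between them. It reasoned that part of this binding would be lost at the saddle point, and that this would push the barrier up. From these points the forecaster inferred one figure for the barrier. The forecaster expected the step to release energy, so it reasoned that the transition state should be fairly early. It inferred from this one value for the forming C3-C9 distance.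

Now to the calculation. The measure is gas-phase electronic energy, from the two partners' complex. Both energies and geometries are those of OrbMol v2, a neural network potential.

Your question on height comes now: the step has a barrier of 15.0 kcal/mol. The blind forecast of 10.0 kcal/mol for the barrier lies 5.0 kcal/mol under the calculated value. Beside the barrier, the same step carries a reaction energy of -7.7 kcal/mol, from one end of the path to the other. The start is one located arrangement of the partners, in one conformer, which need not be the lowest.

Now the geometry. The double bond of the sulfone shows C9-C6 at 1.32 Å at the reactant end, C9-C6 measuring 1.36 Å at the transition state and C9-C6 measuring 1.48 Å at the path's product end. The link from the ring to the radical carbon shows C3-C2 at 1.40 Å at the reactant end of the path, C3-C2 measuring 1.44 Å at the transition state and C3-C2 measuring 1.51 Å at the path's end. Your other question concerns the new bond, which shows C3-C9 at 1.56 Å at the path's product end and C3-C9 measuring 2.16 Å in the transition structure. The forecast of 2.30 Å for C3-C9 is 0.14 Å longer than the calculated value. The potential mimics ωB97M-V/def2-TZVPD.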